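The question is what happens to the barrier of the shift of boron from carbon to nitrogen when the two groups on boron are changed from 3,5-difluorophenyl to cyclopropyl. As drawn, `Fc1cc(F)cc([B:7](c2cc(F)cc(F)c2)[CH2:2][C:8]#[N:6])c1>>Fc1cc(F)cc([B:7](c2cc(F)cc(F)c2)[N:6]=[C:8]=[CH2:2])c1` has B7 bound to two 3,5-difluorophenyl rings and to the methylene carbon C2, and C2 carries the cyano group of C8 and N6. B7-N6 forms, B7-C2 breaks, C2-C8 rises to a double bond and C8-N6 drops from a triple to a double bond. The other member, `[N:6]#[C:8][CH2:2][B:7](C1CC1)C1CC1`, has the same cyanomethyl group on B7 and carries two cyclopropyl rings in place of the two aryl rings. The change sits directly on B7, an atom of both B7-N6 and B7-C2; C2, C8 and N6 carry the same groups in both members.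

From these structures the forecaster reasoned that boron would act as a migrating electrophile. The barrier should depend on how willing boron would be to accept the lone pair of N6 and to tolerate negative charge on the carbon fragment it leaves. The forecaster judged that two electron-poor 3,5-difluorophenyl rings would make boron a strong Lewis acid. It reasoned that these rings would also stabilize the charge on the departing fragment. The forecaster argued that two cyclopropyl groups would push electron density into the empty boron orbital and would make boron a reluctant acceptor. It concluded that the 3,5-difluorophenyl member would have the lower barrier, and it guessed the size of the gap.

The setting, unless another is named: electronic energy, ωB97M-V/def2-TZVP//B3LYP-D3(BJ)/def2-SVP, the gas phase; a barrier is measured from the reactant at its lowest located minimum. On the direction of the effect, the blind forecast that the 3,5-difluorophenyl member would have the lower barrier holds: the barrier in electronic energy above the reactant at its lowest located minimum at ωB97M-V/def2-TZVP//B3LYP-D3(BJ)/def2-SVP in the gas phase for the cyclopropyl member, 31.0 kcal/mol, is higher than that for the 3,5-difluorophenyl member, 25.0 kcal/mol. As for the size, the blind forecast of 3.0 kcal/mol for the gap by which the 3,5-difluorophenyl member would lie below the other, both barriers taken in electronic energy above the reactant at its lowest located minimum at ωB97M-V/def2-TZVP//B3LYP-D3(BJ)/def2-SVP in the gas phase, came out 3.0 kcal/mol too small. In the calculation, the barrier in electronic energy above the reactant at its lowest located minimum at ωB97M-V/def2-TZVP//B3LYP-D3(BJ)/def2-SVP in the gas phase of the 3,5-difluorophenyl member lies 6.0 kcal/mol below that of the cyclopropyl member.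

Next come the two transition states, taken at the atom that carries the change. The bonds to ask about there are B7-N6, the bond arriving at that atom, and B7-C2, the bond leaving it. By bond order is meant the Wiberg bond order in the IAO basis, at B3LYP-D3(BJ)/def2-SVP. For both bonds, the two members are about the same in the mean share of their change in bond order that the two forming and breaking bonds have made, the share of its change in bond order that B7-N6 has made, the share of its change in bond order that B7-C2 has made and the synchronicity, all at the transition state. Along the path, the transition state is central in both members.

The remaining question is where the step ends, with B7 on N6 and C2 at the end of the chain. For the two products, the reaction energy in electronic energy between the reactant and the product, each at its lowest located minimum at ωB97M-V/def2-TZVP//B3LYP-D3(BJ)/def2-SVP in the gas phase for the cyclopropyl member, 2.2 kcal/mol, is higher than that for the 3,5-difluorophenyl member, -1.9 kcal/mol. Back at the barriers, the barrier in electronic energy above the reactant at its lowest located minimum at B3LYP-D3(BJ)/def2-SVP in the gas phase for the 3,5-difluorophenyl member, 26.4 kcal/mol, is lower than that for the cyclopropyl member, 31.2 kcal/mol.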